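`[CH:1]#[N+:6][CH2-:8].C[C:9]#[C:7]c1cccc(Cl)c1`

Let us begin with what stays the same in both reactions. The partner is `C[C:9]#[C:7]c1cccc(Cl)c1` each time, with C7 bearing the chlorophenyl ring and C9 bearing a methyl group, and the other molecule always offers the chain of C1, N6 and C8, with its methylene end at C8. We write the hydrogen member out in full: `[CH:1]#[N+:6][CH2-:8].C[C:9]#[C:7]c1cccc(Cl)c1>>C[C:9]1=[C:7](c2cccc(Cl)c2)[CH:1]=[N:6][CH2:8]1`. C1-C7 forms and C8-C9 forms, and the product ring holds five atoms: C1, N6, C8, C9 and C7.

Now the one change. The methyl member brings `[CH2-:8][N+:6]#[C:1]C`, with a methyl group on C1 where the hydrogen member has a hydrogen. The group sits directly on an atom that gains a bond. What does it do to the barrier? And what do we find at the two new bonds when we look at the transition states?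

Before we put any energy on the board, we fix the convention: energies are given in electronic energy at ωB97M-V/def2-TZVP//B3LYP-D3(BJ)/def2-SVP in the gas phase, unless something else is named, and a barrier is counted from the separated molecules. With that in place, going from the hydrogen member to the methyl member lowers the barrier in electronic energy above the separated molecules at ωB97M-V/def2-TZVP//B3LYP-D3(BJ)/def2-SVP in the gas phase by 2.7 kcal/mol, from 11.5 kcal/mol to 8.8 kcal/mol. A second pair of barriers stands beside these: the barrier in electronic energy above the separated molecules at B3LYP-D3(BJ)/def2-SVP in the gas phase for the methyl member, 5.8 kcal/mol, is lower than that for the hydrogen member, 9.3 kcal/mol.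

Now the saddle points. For what comes next, the bond orders are of Wiberg's kind, in the IAO basis, at B3LYP-D3(BJ)/def2-SVP. The transition state is early in both members. The changed group stands on C1. The bond to ask about now is C1-C7. How does it compare across the pair, and how do the shares of bond-order change compare? The two members are about the same in the C1-C7 distance, the share of its change in bond order that C1-C7 has made and the share of its change in bond order that C8-C9 has made, all at the transition state. Within each member, we can set the two new bonds side by side. C8-C9 at the transition state of the hydrogen member, 2.39 Å, is shorter than C1-C7, 2.50 Å. C1-C7 at the transition state of the methyl member, 2.48 Å, and C8-C9, 2.46 Å, are about the same. That leaves C8-C9 across the pair, the bond at the other end of the chain from the group. C8-C9 at the transition state of the methyl member, 2.46 Å, is longer than that bond at the transition state of the hydrogen member, 2.39 Å.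

Where does each step end? The reaction energy in electronic energy between the separate, relaxed molecules of the two sides at ωB97M-V/def2-TZVP//B3LYP-D3(BJ)/def2-SVP in the gas phase for the methyl member, -95.0 kcal/mol, is lower than that for the hydrogen member, -93.4 kcal/mol.

Does the C8-C9 distance at the transition state go along with the barrier in this pair?

In this pair the lower barrier in electronic energy above the separated molecules at ωB97M-V/def2-TZVP//B3LYP-D3(BJ)/def2-SVP in the gas phase goes with the longer C8-C9 distance at the transition state.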